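`Fc1ccccc1[C:7]#[N+:8][S-:5].CCO[C:6]#[CH:1]`

Notes on the fluorophenyl nitrile sulfide step, for rereading later.

Read the groups off the drawing. C7 carries a phenyl ring, and that ring has a fluorine on the carbon next to the one joined to C7. C7 is also triple-bonded to N8, which holds the formal plus charge, and N8 is bonded to S5, which holds the formal minus charge. So the chain C7, N8, S5 has an aryl group at the carbon end and nothing further at the sulfur end. The other partner is built on a carbon-carbon triple bond: C6 carries an ethoxy group through its oxygen, and C1 carries one hydrogen.

The reaction as drawn: `Fc1ccccc1[C:7]#[N+:8][S-:5].CCO[C:6]#[CH:1]>>CCO[c:6]1[s:5][n:8][c:7](-c2ccccc2F)[cH:1]1`. The step drawn here, read from left to right, is a 1,3-dipolar cycloaddition of a nitrile sulfide to an alkyne.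

Now follow the atoms across the arrow. C7 is joined to C1 on the right, and S5 is joined to C6, so a ring closes through S5, N8, C7, C1 and C6. Two bonds form: C7-C1 and S5-C6. The labels fix which ends meet: the aryl-bearing C7 meets the hydrogen-bearing C1, and the sulfur meets the ethoxy-bearing C6. All three groups stay on their carbons. C7-N8 and C1-C6 are triple bonds on the left and ring bonds on the right. The drawn product has a five-membered ring, with sulfur and nitrogen side by side.

Unless something else is named, an energy here is an electronic energy at B3LYP-D3(BJ)/def2-SVP in the gas phase, and a barrier is counted from the complex of the two partners. The bond orders are of Wiberg's kind, in the IAO basis.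

The atom pairs to watch are C7 with C1 and S5 with C6. For those pairs, at 1% of the stretch of the path in which the bonds change the electronic energy at B3LYP-D3(BJ)/def2-SVP in the gas phase is 13.5 kcal/mol above the complex of the two partners, with C7-C1 at 2.62 Å (bond order 0.05), S5-C6 at 2.90 Å (0.07).

Where does the transition state lie? The transition state lies at 23% of the stretch of the path in which the bonds change. Judged by how far the bond changes have come, the transition state is early. The path runs in one stage.

How high is the barrier at that transition state? The calculation gives a 17.0 kcal/mol barrier in electronic energy above the complex of the two partners at B3LYP-D3(BJ)/def2-SVP in the gas phase. Beside it stands an 18.4 kcal/mol barrier in electronic energy above the complex of the two partners at ωB97M-V/def2-TZVP//B3LYP-D3(BJ)/def2-SVP in the gas phase.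

What do C7-C1 and S5-C6 look like at the next point along the path? At 26% of the stretch of the path in which the bonds change the electronic energy at B3LYP-D3(BJ)/def2-SVP in the gas phase is 16.9 kcal/mol above the complex of the two partners, with C7-C1 at 2.28 Å (bond order 0.26), S5-C6 at 2.68 Å (0.24).

The point at 26% of that stretch is not the path's end: its energy stands 91.0 kcal/mol above the minimum at the product end of the path. The step as a whole carries a reaction energy of -74.1 kcal/mol in electronic energy between the minima at the two ends of the path at B3LYP-D3(BJ)/def2-SVP in the gas phase. This step's reaction energy is better taken from ωB97M-V/def2-TZVP, which on the same geometries gives -83.4 kcal/mol.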